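Which groups sit at the reacting atoms? The step as drawn is `C/[N+:4]([CH2-:3])=[CH:9]/C#N.C[C:7]#[C:5]C#N>>C[N:4]1[CH2:3][C:7](C)=[C:5](C#N)[C@H:9]1C#N`.

The step drawn here, read from left to right, is a 1,3-dipolar cycloaddition of an azomethine ylide to an alkyne.

What is the ylide? In `[CH2-:3]/[N+:4](C)=[CH:9]\C#N`, C3 is a methylene end with the formal negative charge, bonded to N4. N4 carries the formal positive charge, a methyl group and a double bond to C9. C9 bears one hydrogen and a cyano group.

What is the alkyne? In `C[C:7]#[C:5]C#N`, C5 and C7 are joined by the triple bond. C5 bears a cyano group and C7 a methyl group.

What is the product? `CC1=C(C#N)[C@@H](C#N)N(C)C1` is a neutral five-membered ring of one nitrogen and four carbons.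

Which bonds are new, and which are gone? C9-C5 forms and joins the two carbons bearing cyano groups. C3-C7 forms and joins the methylene end to the carbon bearing the methyl group. C5-C7 is drawn triple in the alkyne and double in the ring. N4 is drawn with three single bonds and no formal charge, and C3 with no formal charge. No bond breaks as drawn. C9 is the stereocentre drawn in the product.

By reaction energy is meant the difference between the separate, relaxed molecules of the two sides; electronic energies in the gas phase are used throughout; the geometries come from B3LYP-D3(BJ)/def2-SVP and stay the same at both levels.

From B3LYP-D3(BJ)/def2-SVP to B3LYP-D3(BJ)/def2-TZVP this step's reaction energy goes from -69.7 kcal/mol to -63.9 kcal/mol: a shift of +5.8 kcal/mol.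

Within the class, over 482 counted steps, the shift has its median at +7.2 kcal/mol; +5.8 kcal/mol to +8.2 kcal/mol holds eight of ten; this step is among those counted and lies at the lower end of that span.

For a further step of this class, add 7.2 kcal/mol to its reaction energy at B3LYP-D3(BJ)/def2-SVP to estimate the one at B3LYP-D3(BJ)/def2-TZVP, usually to within 1.4 kcal/mol, that span's farthest reach from its median; such a margin covers the move from one level to the other and says nothing of the error left at the second.

On this step: -69.7 kcal/mol plus 7.2 kcal/mol gives -62.5 kcal/mol; the value computed at B3LYP-D3(BJ)/def2-TZVP is -63.9 kcal/mol; the difference, 1.4 kcal/mol, is inside the margin.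

How often such an estimate holds was counted on some computed cases of the class; for further cases it may hold less often.

For steps of this kind the more reliable ωB97M-V/def2-TZVP puts the reaction energy about 11 kcal/mol lower than B3LYP-D3(BJ)/def2-TZVP does, which would make it about -75 kcal/mol for this step.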